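`C/[N+:7]([CH2-:4])=[CH:9]\[C:8](C)=O.CS[C:3]#[CH:6]>>CS[C:3]1=[CH:6][CH2:4][N:7](C)[C@@H:9]1[C:8](C)=O`

`C=C/[CH:9]=[N+:7](\C)[CH2-:4].CS[C:3]#[CH:6]>>C=C[C@@H:9]1[N:7](C)[CH2:4][CH:6]=[C:3]1SC`

Taken from left to right as drawn, the one reaction is a 1,3-dipolar cycloaddition of an azomethine ylide to an alkyne and so is the other.

The acetyl member and the vinyl member share their alkyne: on the left-hand side of each stands the same molecule, `[CH:6]#[C:3]SC`, with the methylthio group on C3 and a hydrogen on C6. Its partner in each case is an ylide with a methyl group on N7, a methylene end at C4 that carries the formal minus charge, and C9 double-bonded to the positively charged N7. The right-hand side of each is a single molecule with a ring of five atoms: N7, C4, C6, C3 and C9. Two new bonds close that ring, C9-C3 and C4-C6. C3-C6 is a triple bond on the left and a double bond on the right. C9-N7 is double on the left and single on the right, and both formal charges are gone. The one group that changes is the one on C9: an acetyl group, joined through its carbonyl carbon C8, in the acetyl member, and a vinyl group in the vinyl member. On both sides of each reaction it stands directly on C9, an atom whose bonds change; on the right-hand side C9 is the ring carbon between N7 and C3.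

Reactants and products keep the structures optimised at B3LYP-D3(BJ)/def2-SVP, where their harmonic frequencies are computed as well; the reaction energies compared come from the single level B3LYP-D3(BJ)/def2-SVP, for the gas phase; one definition serves both members: right-hand side less left-hand side, taken between the separate, relaxed molecules of the two sides; lower means more negative or less positive, and a lower member is named only where the two differ by more than 1.0 kcal/mol; each free energy is that of ideal gases at 1 atm and 298.15 K; a product that is one molecule has less free motion than the two reactants had, and only the free energy counts that loss of entropy. The acetyl member's reaction energy in electronic energy amounts to -74.1 kcal/mol, the vinyl member's to -80.7 kcal/mol; the two differ by 6.6 kcal/mol, with the vinyl member the lower. For the reaction energy in free energy the calculation returns -56.6 kcal/mol for the acetyl member and -62.4 kcal/mol for the vinyl member: the vinyl member is lower in reaction energy by 5.8 kcal/mol. On paper, the vinyl member's reaction forwards and the acetyl member's backwards add up to an exchange, whose energy is the vinyl member's reaction energy less the acetyl member's. From electronic energy to free energy, +17.5 kcal/mol is the shift of the acetyl member's reaction energy and +18.3 kcal/mol that of the vinyl member's; the difference was -6.6 kcal/mol and becomes -5.8 kcal/mol: a change of 0.8 kcal/mol. From 374 reactions of this class 545 pairs were formed and counted: one reaction energy shifts by 17.7 kcal/mol and a pair's difference by 0.7 kcal/mol (median sizes); in eight pairs out of ten the difference changes by 1.6 kcal/mol at most; of 468 pairs with a lower member in electronic energy, that member is still the lower in free energy in 429, the other one in none, and the call is too close in 39; this pair is part of that count. If a further pair from the class is to be judged, carry the difference in electronic energy over unchanged; eight times out of ten the difference in free energy lies within 1.6 kcal/mol of that; the ranking is kept in 429 of 468 ranked pairs; single reaction energies are shifted at least twice as much, 17.7 kcal/mol against 0.7 kcal/mol in the median; whether the harmonic treatment is right in itself, these counts do not say. In this pair the difference changes by 0.8 kcal/mol, within the rule's 1.6 kcal/mol; the ranking is the same both times: the vinyl member lies lower in electronic energy and in free energy.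

How often such an estimate holds was counted on some computed cases of the class; for further cases it may hold less often.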